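`FC(F)(F)/[CH:6]=[CH:2]/[CH:8]=[CH2:7].C1CC1[CH:4]=[O:1]>>FC(F)(F)[C@H:6]1[CH:2]=[CH:8][CH2:7][C@@H:4](C2CC2)[O:1]1`

`[CH2:7]=[CH:8][CH:2]=[CH2:6].C1CC1[CH:4]=[O:1]>>C1CC1[C@@H:4]1[CH2:7][CH:8]=[CH:2][CH2:6][O:1]1`

Read from left to right, both reactions drawn here are of one class: each is a hetero-Diels-Alder reaction of a diene with a heterodienophile.

One change separates the two drawings: C6 of the diene carries a trifluoromethyl group in the trifluoromethyl member and a hydrogen in the hydrogen member. The hydrogen member's diene is butadiene, with C7 and C6 as its two methylene ends; the trifluoromethyl member's diene keeps the methylene end at C7. Both dienes take the same partner, an aldehyde: C4 is the carbonyl carbon, O1 its oxygen, and a cyclopropyl group sits on C4. In each reaction two bonds form, C7-C4 and C6-O1. No bond breaks outright. C4-O1 drops to a single bond, C7-C8 and C2-C6 each drop to a single bond, and C8-C2 rises to a double bond. The varied group therefore sits directly on a reacting atom: C6 gains the bond to O1. Each product is a dihydropyran, a six-membered ring running O1, C6, C2, C8, C7, C4, with its one double bond at C8-C2 and the cyclopropyl group on C4. In the trifluoromethyl member's product, C6 bears the trifluoromethyl group; in the hydrogen member's product, C6 is a methylene.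

The numbers compared are electronic energies in the gas phase; two barriers that lie 1.0 kcal/mol or less apart count as too close to call; either member's barrier starts from the separated molecules; the geometries come from B3LYP-D3(BJ)/def2-SVP for both levels.

For the trifluoromethyl member the barrier at B3LYP-D3(BJ)/def2-SVP is 25.4 kcal/mol, for the hydrogen member it is 24.4 kcal/mol: the two lie 1.0 kcal/mol apart, too close to call.

The trifluoromethyl member's barrier stands at 29.4 kcal/mol and the hydrogen member's at 27.5 kcal/mol at B3LYP-D3(BJ)/def2-TZVP, a gap of 1.9 kcal/mol with the hydrogen member as the lower.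

Set against B3LYP-D3(BJ)/def2-SVP, B3LYP-D3(BJ)/def2-TZVP moves the trifluoromethyl member's barrier by +4.0 kcal/mol and the hydrogen member's by +3.1 kcal/mol; the hydrogen member's barrier less the trifluoromethyl member's makes a gap of -1.0 kcal/mol before the change and of -1.9 kcal/mol after, a move of 0.9 kcal/mol.

With 509 pairs of 516 reactions of this class counted, the median size of a barrier's move is 3.8 kcal/mol, that of a gap's move 0.3 kcal/mol; 0.9 kcal/mol or less holds for eight of ten gaps; among the 357 pairs with a called gap at B3LYP-D3(BJ)/def2-SVP the order is the same at B3LYP-D3(BJ)/def2-TZVP for 334, the other way round for 1 and too close to call for 22; the count holds this pair too.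

Turning to a further pair of the class, carry the gap over from B3LYP-D3(BJ)/def2-SVP to B3LYP-D3(BJ)/def2-TZVP unchanged and allow 0.9 kcal/mol, which covers eight cases of ten; against a gap's 0.3 kcal/mol, a barrier's own median move is 3.8 kcal/mol: twice as much or more; none of these numbers says how accurate either level is.

This pair's own move of the gap, 0.9 kcal/mol, lies within the 0.9 kcal/mol of eight in ten; too close to call at B3LYP-D3(BJ)/def2-SVP, the pair's order is called at B3LYP-D3(BJ)/def2-TZVP: the hydrogen member has the lower barrier.

How often such an estimate holds was counted on some computed cases of the class; for further cases it may hold less often.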